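Start with what is drawn: `CC(=O)O[C:4]1=[CH:1][CH2:9]O[CH2:7]1>>CC(=O)O[c:4]1[cH:1][cH:9]o[cH:7]1.[H][H]`. The step drawn here, read from left to right, is a loss of dihydrogen from a five-membered ring (a 1,4-elimination across the ring). The acetoxy group stands on C4, the ring carbon next to C7. C7 and C9 both flank the ring oxygen, and each carries a hydrogen that leaves, H7 on C7 and H9 on C9. Which bonds have to change? H9-H7 forms; C7-H7 and H9-C9 break. C9-C1 and C4-C7 gain double-bond character, and C1-C4 drops to a single bond.

How high should the saddle point lie? The forecaster reasoned that the two strong bonds to the departing hydrogens would have to be largely broken before the new bond in dihydrogen and the aromatic stabilization were gained. It expected the five-membered oxygen ring to need a climb above that of six-membered dienes, because its geometry should be less favourable and its aromatic gain should be smaller. And where should the step end? The forecaster reasoned that the gain of the furan ring would have to pay for turning two bonds to hydrogen into one. It expected only a weak aromatic gain from furan, so the step should be uphill in electronic energy. The forecaster judged the acetoxy group a spectator for both quantities.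

From what does a barrier count here? Barriers are counted from the reactant at its lowest located minimum; unless something else is named they are given in electronic energy, in the gas phase, at ωB97M-V/def2-TZVP//B3LYP-D3(BJ)/def2-SVP. On that footing the calculation gives a 55.9 kcal/mol barrier in electronic energy above the reactant at its lowest located minimum at ωB97M-V/def2-TZVP//B3LYP-D3(BJ)/def2-SVP in the gas phase. The blind forecast of 48.0 kcal/mol for the barrier in electronic energy above the reactant at its lowest located minimum at ωB97M-V/def2-TZVP//B3LYP-D3(BJ)/def2-SVP in the gas phase came out 7.9 kcal/mol too low.

Does that figure survive once vibrations enter? Zero-point energy leaves a 51.4 kcal/mol barrier in electronic energy with zero-point energy above the reactant at its lowest located minimum at ωB97M-V/def2-TZVP//B3LYP-D3(BJ)/def2-SVP in the gas phase. The enthalpy of activation is the climb in heat content at constant pressure from the reactant to the saddle point, with vibrational and thermal energy counted in. This saddle point has a 50.9 kcal/mol barrier in enthalpy above the reactant at its lowest located minimum at ωB97M-V/def2-TZVP//B3LYP-D3(BJ)/def2-SVP in the gas phase. What does free energy say? The step carries a 52.0 kcal/mol barrier in free energy (harmonic, 1 atm) above the reactant at its lowest located minimum at ωB97M-V/def2-TZVP//B3LYP-D3(BJ)/def2-SVP in the gas phase. Do the low modes need separate care? Their treatment brings a 52.0 kcal/mol barrier in free energy (low modes after Grimme, 1 atm) above the reactant at its lowest located minimum at ωB97M-V/def2-TZVP//B3LYP-D3(BJ)/def2-SVP in the gas phase. What of the standard state? Here stand a 52.0 kcal/mol barrier in free energy (harmonic, 1 M) above the reactant at its lowest located minimum at ωB97M-V/def2-TZVP//B3LYP-D3(BJ)/def2-SVP in the gas phase and a 52.0 kcal/mol barrier in free energy (low modes after Grimme, 1 M) above the reactant at its lowest located minimum at ωB97M-V/def2-TZVP//B3LYP-D3(BJ)/def2-SVP in the gas phase.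

Where does the step lead? The path closes on a reaction energy of 14.3 kcal/mol in electronic energy between the minima at the two ends of the path at ωB97M-V/def2-TZVP//B3LYP-D3(BJ)/def2-SVP in the gas phase. The geometry level has a reaction energy of 12.8 kcal/mol in electronic energy between the minima at the two ends of the path at B3LYP-D3(BJ)/def2-SVP in the gas phase. The separated products stand at a reaction energy of 16.3 kcal/mol in electronic energy between the separate, relaxed molecules of the two sides at ωB97M-V/def2-TZVP//B3LYP-D3(BJ)/def2-SVP in the gas phase. The blind forecast of 14.0 kcal/mol for the reaction energy in electronic energy between the separate, relaxed molecules of the two sides at ωB97M-V/def2-TZVP//B3LYP-D3(BJ)/def2-SVP in the gas phase came out 2.3 kcal/mol too low.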